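In the drawn step `c1cc2c(cc1Cl)nccc2NCCCN(Cc1cccs1)c1cc(C)n[c:1]([Cl:9])n1.[NH:7]1CCCC1>>c1(CN(CCCNc2ccnc3cc(Cl)ccc23)c2n[c:1]([NH+:7]3CCCC3)nc(C)c2)sccc1.[Cl-:9]`, C1 carries Cl9 and is bonded to two ring nitrogens. Further round that ring, one carbon bears a methyl group and another bears a tertiary amine. That amine holds a thiophene-bearing methylene and a propyl chain, and the chain ends in an amino group on a chlorine-bearing quinoline. The pyrrolidine is a five-membered ring with one nitrogen in it, and that nitrogen bears one hydrogen. That nitrogen is N7.

The change drawn is an attack by a neutral amine at a chlorine-bearing heteroaryl carbon.

The job list is short: C1-N7 forms and C1-Cl9 breaks. In the product, N7 keeps its hydrogen and carries a positive charge, and Cl9 is a chloride ion.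

So what does the transition state look like? How long are the forming and the breaking bond there, and how far has each one changed? The computed structure shows C1-N7 at 1.80 Å and C1-Cl9 at 1.83 Å at the saddle point. For comparison, the substrate has C1-Cl9 at 1.74 Å at the path's start. On the product side, the new bond shows C1-N7 at 1.45 Å at the product end.

Distances are one measure of a bond, and bond orders are another. A word on those measures: GFN2-xTB supplied both the charges and the Wiberg bond orders. The transition state carries a C1-N7 bond order of 0.49 at the transition state and a C1-Cl9 bond order of 0.85.

Which partner gives electrons? In the calculation, the pyrrolidine has given up charge at the saddle point, and the substrate has taken up charge at the saddle point.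

That leaves the question a chemist planning this step asks: how high is the climb?

The geometries and energies were obtained with a neural network potential named OrbMol v2.

For the energies, the zero is the separate molecules, in gas-phase free energy (298 K, 1 atm, low modes treated after Grimme), where nothing else is named. This step comes out with a 24.3 kcal/mol barrier. The path was traced from one starting conformer. The potential was trained to match ωB97M-V in def2-TZVPD. To match DFT on like steps, the energy of the saddle point was lowered by three tenths of a kcal/mol.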